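In `COC(=O)[C:8]#[N+:6][N-:2]C.Fc1ccc([C:3]#[CH:9])cc1>>COC(=O)[c:8]1[n:6][n:2](C)[c:3](-c2ccc(F)cc2)[cH:9]1` two bonds have to be made, C8-C9 and N2-C3, and as drawn none has to be broken. Take the molecule on the left, `COC(=O)[C:8]#[N+:6][N-:2]C`. C8 carries the ester group and is joined by a triple bond to N6, which bears a formal plus charge. N6 is joined in turn to N2, which bears a formal minus charge and a methyl group. Now the molecule on the right, `Fc1ccc([C:3]#[CH:9])cc1`. A triple bond joins C3 to C9; C3 carries the fluorophenyl ring and C9 carries a hydrogen.

Link C8 to C9 and N2 to C3, and a ring closes. Walk round it in the product, `COC(=O)[c:8]1[n:6][n:2](C)[c:3](-c2ccc(F)cc2)[cH:9]1`: from C8 to N6, from N6 to N2, from N2 to C3, from C3 to C9, and from C9 back to C8. Two of those links are the new bonds; the other three, C8-N6, N6-N2 and C9-C3, are there already in the molecules on the left and right. The ester group stays on C8, the methyl group on N2, the fluorophenyl ring on C3 and the hydrogen on C9. The step drawn here, read from left to right, is a 1,3-dipolar cycloaddition of a nitrile imine to an alkyne.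

You need the conventions for the path: the level is B3LYP-D3(BJ)/def2-SVP in the gas phase and the energies are given in electronic energy, unless something else is named; a barrier is counted from the complex of the two partners. Charges are IAO charges and bond orders are Wiberg bond orders in the IAO basis. Put your eye on C8-C9 and N2-C3: 1% of the way along the stretch of the path in which the bonds change the electronic energy at B3LYP-D3(BJ)/def2-SVP in the gas phase lies 7.0 kcal/mol above the complex of the two partners; C8-C9 measures 2.51 Å (bond order 0.09), N2-C3 measures 2.73 Å (0.05).

Where does the transition state lie? The transition state comes at 16% of the stretch of the path in which the bonds change. How high is it? The calculation gives an 8.6 kcal/mol barrier at B3LYP-D3(BJ)/def2-SVP in the gas phase, in electronic energy, above the complex of the two partners. Beside it stands a 10.9 kcal/mol barrier at ωB97M-V/def2-TZVP//B3LYP-D3(BJ)/def2-SVP in the gas phase, in electronic energy, above the complex of the two partners. How far have the two forming bonds come there? Early or late is judged here by the bond orders: on average the two forming bonds have come 13% of their way at the transition state (early under 40%, late over 60%), which makes it early; the place on the way, in per cent of the stretch, is a second measure.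

Do C8-C9 and N2-C3 change together or one after the other? Along the path C8-C9 changes before N2-C3. C8-C9 is half changed at 38% of the stretch of the path in which the bonds change, and N2-C3 is half changed at 63% of that stretch. The path has a single stage.

Return to C8-C9 and N2-C3 once more: 99% of the way along the stretch of the path in which the bonds change the electronic energy at B3LYP-D3(BJ)/def2-SVP in the gas phase lies 84.1 kcal/mol below the complex of the two partners; C8-C9 measures 1.44 Å (bond order 1.26), N2-C3 measures 1.50 Å (1.13). From the point at 99% of that stretch the energy has 21.4 kcal/mol yet to fall to the minimum at the product end of the path. The calculation finds a -105.5 kcal/mol reaction energy at B3LYP-D3(BJ)/def2-SVP in the gas phase, in electronic energy, between the minima at the two ends of the path.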